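Notes to self on the closure of `C/[C:2]([CH:9]=[C:7]=N)=[CH:6]/O` to `[H]/N=[C:7]1\[CH:9]=[C:2](C)[CH:6]1O`. The forecaster thought at once of a four-electron ring closure. It pictured the enol end carbon C6 bonding to the central ketenimine carbon C7, and it expected the four carbons C6, C2, C9 and C7 to make up the new ring.

What I can read off the drawing myself, using `C/[C:2]([CH:9]=[C:7]=N)=[CH:6]/O>>[H]/N=[C:7]1\[CH:9]=[C:2](C)[CH:6]1O`: C6-C7 forms. C2-C6 drops to a single bond, C2-C9 rises to a double bond, and C9-C7 drops to a single bond. The reacting atoms make a ring of four. The hydroxyl group stands on C6, the methyl group on C2, and the nitrogen stays outside the ring on C7.

Now the reasoning toward the barrier. The forecaster mistakenly reasoned that the hydroxyl group should make the enol end a good nucleophile, though the enol's nucleophilic carbon is C2, not C6. It thought that the nitrogen would pull density off the central ketenimine carbon. The forecaster argued that this supposed polarisation should bring the barrier down, while the methyl group would add only a small help. Against that, it expected a price for building the small ring and for giving up the cumulated system. The forecaster concluded that the closure would be neither very easy nor very hard.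

For the geometry, the forecaster assumed that product and reactant would lie close in energy. It reasoned that the change of shape should be gradual, so the saddle point should sit in the middle. The new bond was expected to be still long but within bonding reach.

On to the calculation, geometry and bonding at the saddle point to begin with. A word on definitions: charges are IAO charges and bond orders are Wiberg bond orders in the IAO basis, at B3LYP-D3(BJ)/def2-SVP on the data set's geometries. The calculation gives a C6-C7 distance of 2.12 Å at the transition state and a C6-C7 bond order of 0.44. On how far the new bond has come: C6-C7 has made 42% of its change in bond order. Around the ring, the calculation gives a C2-C6 bond order of 1.31, a C2-C9 bond order of 1.38 and a C9-C7 bond order of 1.40. For the polarisation of the two bonding carbons, the calculation gives C6 with a charge of 0.01 e and C7 with a charge of 0.21 e.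

Then the energies. The convention: unless something else is named, an energy here is an electronic energy at B3LYP-D3/TZVP in the gas phase, and a barrier is counted from the reactant as the data set optimised it on its own. The energies are the RGD1 data set's own, at B3LYP-D3/TZVP; the set assigned the saddle point to this reaction with a trained classifier and reports no path followed from it at a DFT level; bond orders and charges are ours, at B3LYP-D3(BJ)/def2-SVP on the data set's geometries. For the closure, the calculation gives a 46.1 kcal/mol barrier in electronic energy at B3LYP-D3/TZVP in the gas phase (above the reactant as the data set optimised it on its own). Between the two sides, it gives a reaction energy of 4.1 kcal/mol in electronic energy at B3LYP-D3/TZVP in the gas phase (between the molecules of the two sides, each as the data set optimised it on its own). For the ring opening, the way back, it gives a reverse barrier of 42.0 kcal/mol in electronic energy at B3LYP-D3/TZVP in the gas phase (above the product as the data set optimised it on its own).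

Verdicts, item by item. On the length of the new bond: the blind forecast of 2.08 Å for C6-C7 at the transition state came out 0.04 Å too short, which counts as a hit. On where the saddle point sits: the blind forecast that the transition state would be central holds: this is a central transition state. On the height: the blind forecast of 23.0 kcal/mol for the barrier in electronic energy at B3LYP-D3/TZVP in the gas phase (above the reactant as the data set optimised it on its own) came out 23.1 kcal/mol too low.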